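`[CuH:3]<-1(<-[C:2]2N(C)C(C)=C(C)N2C)<-[CH:5](=[CH2:1]1)Cn1c(=O)/c([nH]c(=O)/c1=C/c1cccc(OC)c1)=C/CCCCC`

On Cu3 sit H3, the ring carbon C2 and the alkene carbons C5 and C1, and we write the whole step out on the board: `[CuH:3]<-1(<-[C:2]2N(C)C(C)=C(C)N2C)<-[CH:5](=[CH2:1]1)Cn1c(=O)/c([nH]c(=O)/c1=C/c1cccc(OC)c1)=C/CCCCC>>[Cu:3]([C@@H:5](Cn1/c(c(=O)[nH]/c(=C\CCCCC)c1=O)=C\c1cccc(OC)c1)[CH3:1])<-[C:2]1N(C(C)=C(N1C)C)C`. An arrow in the drawing marks a ligand atom that lends electrons to the metal, and arrows from neighbouring carbons stand together for one side-on hold. The ligands of Cu3 at the start include a tetramethyl imidazolylidene carbene. The alkene belongs to an allyl group on a ring nitrogen, with C1 as its end carbon and C5 as the carbon that carries the methylene group. That six-membered ring holds two nitrogens and two carbonyl groups, and it also bears a methoxybenzylidene group and a hexylidene chain. The step is the shift of a hydride from copper to the end carbon of a bound alkene. By the drawing, C1-H3 forms while Cu3-H3 and Cu3-C1 break. In the drawing of the end, C5 is a stereocentre on Cu3 and C1 is a methyl group that carries the former H3. Energies and geometries were computed with OrbMol v2, a neural network potential; OrbMol v2 aims to copy ωB97M-V/def2-TZVPD, and a small network trained at that level on similar steps corrected geometries and energies alike.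

Now we put our questions to the drawing. Which end of the alkene takes H3? The direction of addition was fixed by the drawing and not found by the calculation, and the direction with Cu3 on C1 is not part of this account. Does another group of the molecule compete for the hydride? No other reactive group of the molecule was tested. Which spin state do we assign? The complex was taken as a singlet at all three points. Do our energies carry the vibrational term of the moving hydrogen? Zero-point energy is not part of the electronic energies, and a hydrogen moves in this step.

We follow the shape next, starting with the hydride on the metal. In the starting form Cu3-H3 is 1.57 Å, at the top of the barrier 1.59 Å. Does Cu3 let go of C1 early or late along the path? Cu3-C1 is 2.00 Å in the starting form, 2.00 Å at the top of the barrier and 2.89 Å in the final form. What happens to the alkene itself? C5-C1 goes from 1.39 Å in the starting form to 1.45 Å at the top of the barrier and to 1.54 Å in the final form. We turn to H3 on its new carbon. C1-H3 moves from 1.59 Å at the top of the barrier to 1.09 Å in the final form. Where does the metal finish? Cu3-C5 is 1.95 Å in the final form. Does the carbene carbon stay on the metal? Cu3-C2 goes from 1.92 Å at the top of the barrier to 1.93 Å in the final form.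

Last come the energies. Barriers count from the starting form, in gas-phase electronic energy. The climb costs a barrier that comes to 11.6 kcal/mol. The path began from a single starting conformer. Counted from the start, the final form is 18.8 kcal/mol lower. On the board we then write 30.4 kcal/mol for the reverse step.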